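How far along its path does the saddle point of the step `Clc1cccc([C:6]([CH2:7][CH2:4][CH:3]=[CH2:2])=[CH2:9])c1>>Clc1cccc([C:6](=[CH2:7])[CH2:9][CH2:2][CH:3]=[CH2:4])c1` lie, and where does it stand among the steps of its class?

The bond to be made is C2-C9 and the bond to be broken is C4-C7. As drawn, from left to right, this step is a Cope rearrangement.

The answer starts from the reactant, `Clc1cccc([C:6]([CH2:7][CH2:4][CH:3]=[CH2:2])=[CH2:9])c1`. Its six reacting carbons form an open chain: C9, C6, C7, C4, C3, C2. C9 and C6 are joined by a double bond, and C9 is a terminal methylene carbon. C3 and C2 are joined by the other double bond of the chain, and C2 is also a terminal methylene carbon. C7 and C4 are the two methylene groups in the middle of the chain, joined by a single bond.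

That single bond, C4-C7, breaks. The new bond C2-C9 forms between the two terminal methylene carbons. C3-C4 rises to a double bond, and so does C7-C6. C2-C3 drops to a single bond, and C6-C9 drops to a single bond as well.

The result is the product `Clc1cccc([C:6](=[CH2:7])[CH2:9][CH2:2][CH:3]=[CH2:4])c1`, in which the chain runs C7, C6, C9, C2, C3, C4. Now C7 and C4 are the terminal methylene carbons, while C9 and C2 are the methylene groups in the middle. Without labels, the product `C=CCCC(=C)c1cccc(Cl)c1` and the reactant `C=CCCC(=C)c1cccc(Cl)c1` are one structure: the two differ in their labels alone.

The chain can also be read as two three-carbon units, C9, C6, C7 and C2, C3, C4. The one substituent on the six reacting carbons is a chlorophenyl ring, bonded to C6, the middle atom of the first unit, in reactant and product alike. Its chlorine stands meta to the ring carbon bonded to C6. C3, the middle atom of the second unit, carries a hydrogen. C2, C4, C7 and C9 carry hydrogens as well, and no other group sits on them.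

At the saddle point the reacting atoms C2, C3, C4, C7, C6 and C9 form a ring of six atoms, in the shape of a chair.

How far a bond has come means the share that it has made of its change in Wiberg bond order between the path's two ends; energies are electronic, at B3LYP-D3(BJ)/def2-SVP, in the gas phase, counted from the minimum at the reactant end of the path. This step's barrier is 29.8 kcal/mol and its reaction energy 0.0 kcal/mol. At the saddle point C2-C9 measures 1.80 Å (bond order 0.67) and C4-C7 measures 1.79 Å (bond order 0.68). There the two forming and breaking bonds have come 49% of their way on the mean; in its class, 509 steps computed alike, the median is 49% and eight of ten lie between 47% and 53%: this step lies inside that span. These steps split at their median reaction energy, -2.0 kcal/mol: the half with the lower reaction energies has its saddle points at a median of 48%, the other half at 50%: in this class the bonds have come less far at the saddle points of the steps with the lower reaction energies; this step is of the half with the higher reaction energies. Three classes, computed alike and ordered by their median reaction energies, each with that median and, behind it, the median of how far the bonds have come at its saddle points: 45 steps of the kind an addition of a singlet carbene to an alkyne (a cyclopropene forms): -66.8 kcal/mol, 26%; 415 steps of the kind a 1,3-dipolar cycloaddition of a nitrone to an alkene: -20.9 kcal/mol, 39%; this step's own class, 509 steps: -2.0 kcal/mol, 49%. Within 4 points of the median of this step's class: there lie eight of ten or more of its steps, and so much a next step of the class has to allow for; less far the lower that next step's reaction energy.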